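`CCS/[CH:5]=[CH:8]/[CH:3]=[CH2:4].C[N:1]=[O:9]>>CCS[C@H:5]1[CH:8]=[CH:3][CH2:4][O:9][N:1]1C`

`[CH2:5]=[CH:8][CH:3]=[CH2:4].C[N:1]=[O:9]>>C[N:1]1[CH2:5][CH:8]=[CH:3][CH2:4][O:9]1`

Read from left to right, both reactions drawn here are of one class: each is a hetero-Diels-Alder reaction of a diene with a heterodienophile.

One group is all that changes: C5 carries an ethylthio group, attached through sulfur, in the ethylthio member and a hydrogen in the hydrogen member. Everything else in the drawings is shared. The diene in each is a chain of four carbons, C5, C8, C3 and C4, drawn with double bonds C5-C8 and C3-C4 and a single bond C8-C3. C4 is a methylene end in both, and in the hydrogen member C5 is one as well. That diene is plain butadiene. The partner in both is nitrosomethane, a methyl group on N1 with N1 double-bonded to O9. Two bonds form: C5-N1 and C4-O9. No bond breaks as drawn. C5-C8 and C3-C4 drop to single bonds, C8-C3 rises to a double bond, and N1-O9 drops to a single bond. C5 is one of the two diene atoms that gain a new bond, and the changed group sits right on it. Each product is a six-membered ring running O9, N1, C5, C8, C3, C4 and back to O9, with a methyl group on N1. In the ethylthio member's product the ethylthio group stays on C5, now a stereocentre; in the hydrogen member's product C5 is a methylene.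

Both members' barriers are counted from the separated molecules; the numbers compared are barriers at B3LYP-D3(BJ)/def2-SVP in the gas phase; which barrier is the lower is said only for gaps over 1.0 kcal/mol; both kinds of energy are computed on one set of geometries, optimised at B3LYP-D3(BJ)/def2-SVP, with the harmonic frequencies from there; a zero-point-corrected energy holds the electronic energy and the zero-point energy of the harmonic vibrations. Each member's transition state is the exo one; the endo paths are not compared here.

The ethylthio member's barrier stands at 10.5 kcal/mol and the hydrogen member's at 11.6 kcal/mol in electronic energy, a gap of 1.1 kcal/mol with the ethylthio member as the lower.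

In the zero-point-corrected energy the barrier is 13.1 kcal/mol for the ethylthio member and 14.0 kcal/mol for the hydrogen member: 0.9 kcal/mol apart, and so too close to call.

The barriers move by +2.6 kcal/mol for the ethylthio member and by +2.4 kcal/mol for the hydrogen member between electronic energy and the zero-point-corrected energy; the gap, the hydrogen member's barrier less the ethylthio member's, goes from +1.1 kcal/mol to +0.9 kcal/mol: a move of 0.2 kcal/mol.

With 509 pairs of 516 reactions of this class counted, barriers move by 2.1 kcal/mol in the median, gaps by 0.2 kcal/mol, each taken without its sign; in eight of ten pairs the gap moves by 0.4 kcal/mol at most; where the gap is called in electronic energy, in 357 pairs, the order holds in the zero-point-corrected energy in 344, turns in none and is too close to call in 13; this pair is one of those counted.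

Turning to a further pair of the class, the gap in electronic energy carries over to the zero-point-corrected energy as it is, within 0.4 kcal/mol in eight cases of ten; a single barrier is another matter: its median move, 2.1 kcal/mol, is at least twice the gap's, 0.2 kcal/mol; what is counted is what the change of the kind of energy does to a pair's gap, not the error of the harmonic treatment.

Worked on this pair: a move of 0.2 kcal/mol, within the allowance of 0.4 kcal/mol; the ethylthio member has the lower barrier in electronic energy; in the zero-point-corrected energy the two are too close to call.

How often such an estimate holds was counted on some computed cases of the class; for further cases it may hold less often.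

With the geometries unchanged, a better level, ωB97M-V/def2-TZVP, gives electronic barriers of 20.6 kcal/mol for the ethylthio member and 21.9 kcal/mol for the hydrogen member.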